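`FC(F)(F)c1ccc([N:3]=[N+:8]=[N-:6])cc1.N#C[CH:7]=[CH2:5]>>N#C[C@H:7]1[N:6]=[N:8][N:3](c2ccc(C(F)(F)F)cc2)[CH2:5]1`

`FC(F)(F)c1ccc([N:3]=[N+:8]=[N-:6])cc1.C1CC1[CH:7]=[CH2:5]>>FC(F)(F)c1ccc([N:3]2[N:8]=[N:6][C@@H:7](C3CC3)[CH2:5]2)cc1`

As drawn, from left to right, either reaction is a 1,3-dipolar cycloaddition of an azide to an alkene.

The azide is the same in both reactions: a benzene ring bearing a trifluoromethyl group and, para to it, a chain of three nitrogens. N3 is bonded to the ring, N8 is the middle atom with the formal positive charge, and N6 is the terminal atom with the formal negative charge. The partner in each case is a monosubstituted alkene, with a methylene end, C5, doubly bonded to C7, which carries one hydrogen and one substituent. The new bonds are common to both reactions: N3-C5 forms at one end of the azide chain and N6-C7 forms at the other. C5-C7 drops to a single bond, and N3-N8 drops to a single bond. No bond breaks as drawn. The one group that is changed is the substituent on C7: a cyano group in the cyano member, bonded through its carbon, and a cyclopropyl group in the cyclopropyl member, bonded through a ring carbon. In each member this group sits directly on a reacting atom, one that receives a new bond, while the trifluoromethyl group stands para to N3 on the aryl ring. Each product is a neutral five-membered ring, a triazoline, running N3, N8, N6, C7, C5, with a double bond between N6 and N8 and the aryl group on N3. The substituent stays on C7, now a ring carbon bonded to N6 and C5.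

Each structure is the one optimised at B3LYP-D3(BJ)/def2-SVP, whatever the level of its energy; at 1.0 kcal/mol or less a gap counts as too close to call; the two barriers have one kind of zero: the separated molecules; every barrier below is an electronic energy in the gas phase. At B3LYP-D3(BJ)/def2-SVP one finds a barrier of 13.2 kcal/mol for the cyano member and of 14.1 kcal/mol for the cyclopropyl member: the two lie 0.9 kcal/mol apart, too close to call. At ωB97M-V/def2-TZVP the barrier is 18.7 kcal/mol for the cyano member and 20.3 kcal/mol for the cyclopropyl member, a gap of 1.6 kcal/mol with the cyano member as the lower. The change from B3LYP-D3(BJ)/def2-SVP to ωB97M-V/def2-TZVP moves the cyano member's barrier by +5.5 kcal/mol and the cyclopropyl member's by +6.2 kcal/mol; the cyclopropyl member's barrier less the cyano member's makes a gap of +0.9 kcal/mol before the change and of +1.6 kcal/mol after, a move of 0.7 kcal/mol. With 490 pairs of 505 reactions of this class counted, the median size of a barrier's move is 6.2 kcal/mol, that of a gap's move 0.4 kcal/mol; 0.8 kcal/mol or less holds for eight of ten gaps; 278 of the pairs have a gap that is called at B3LYP-D3(BJ)/def2-SVP: at ωB97M-V/def2-TZVP the order is kept in 240 of these, turned round in none and too close to call in 38; this pair is among those counted. With a further pair of the class in view, the gap at B3LYP-D3(BJ)/def2-SVP stands for the gap at ωB97M-V/def2-TZVP, give or take 0.8 kcal/mol in eight cases of ten; the barriers themselves move at least twice as far: 6.2 kcal/mol in the median against 0.4 kcal/mol; how true either level is lies outside these numbers. Here the gap moves by 0.7 kcal/mol and so lies within the 0.8 kcal/mol that eight of ten keep; the order of the two is too close to call at B3LYP-D3(BJ)/def2-SVP and called at ωB97M-V/def2-TZVP, with the cyano member the lower.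

How often such an estimate holds was counted on some computed cases of the class; for further cases it may hold less often.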